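`CC(=O)O[C:3]([CH:8]=[CH2:9])=[CH2:2].FC(F)[CH:1]=[O:6]`

Let us begin with the groups on the drawing, atom by atom. The diene runs C2, C3, C8, C9. An acetoxy group sits on the inner carbon C3, C8 carries one hydrogen, and C2 and C9 are bare methylene ends. On the aldehyde, C1 carries the difluoromethyl group and one hydrogen, and O6 is double-bonded to C1. So the reacting ends of the diene bear no substituent, while the acetoxy group stands next to C2 and the difluoromethyl group stands on C1.

Here is the step on the board: `CC(=O)O[C:3]([CH:8]=[CH2:9])=[CH2:2].FC(F)[CH:1]=[O:6]>>CC(=O)O[C:3]1=[CH:8][CH2:9][C@H:1](C(F)F)[O:6][CH2:2]1`.

Two bonds form, C9-C1 and C2-O6, and a ring of six atoms closes through C1, O6, C2, C3, C8 and C9. C8-C3 rises to a double bond, while C9-C8, C3-C2 and C1-O6 each drop to a single bond. The step drawn here, read from left to right, is a hetero-Diels-Alder reaction of a diene with a heterodienophile. The saddle point we discuss is the exo one, with the difluoromethyl group as the reference group.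

Now for the questions on the board. How high is the barrier of this step? From where do we count it? And how far does the figure move when we change the method and keep the structures?

We begin by fixing our terms: here the level is ωB97M-V/def2-TZVP//B3LYP-D3(BJ)/def2-SVP in the gas phase, energies are told in electronic energy and a barrier is measured from the separated molecules, save where something else is named. For this exo saddle point the calculation gives a barrier that comes to 20.3 kcal/mol in electronic energy above the separated molecules at ωB97M-V/def2-TZVP//B3LYP-D3(BJ)/def2-SVP in the gas phase.

The path also has a minimum at its reactant end, the complex of the two partners. What does the climb come to from that starting point? The same saddle point carries a barrier that comes to 19.9 kcal/mol in electronic energy above the complex of the two partners at ωB97M-V/def2-TZVP//B3LYP-D3(BJ)/def2-SVP in the gas phase.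

How far apart do the two zeros lie at the level of the geometries themselves? Counted from the complex of the two partners the barrier in electronic energy at B3LYP-D3(BJ)/def2-SVP in the gas phase is 2.5 kcal/mol higher than counted from the separated molecules. One caution: in a basis of this size each partner borrows the other's basis functions once the two are close, which lowers the complex and the transition state by a few kcal/mol against the separated molecules (basis-set superposition).

Now we hold every structure still and change the energy method alone. With the saddle point and the minima on both sides kept as optimised at B3LYP-D3(BJ)/def2-SVP, the barrier in electronic energy above the separated molecules in the gas phase comes to 14.1 kcal/mol at B3LYP-D3(BJ)/def2-SVP, 18.4 kcal/mol at M06-2X/6-311+G(d,p), 15.3 kcal/mol at PBE0-D3(BJ)/def2-TZVP, 20.0 kcal/mol at ωB97X-D/6-311+G(d,p) and 20.3 kcal/mol at ωB97M-V/def2-TZVP.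

What does each of these come to as a shift against the geometry's own level? We take them one line at a time. From B3LYP-D3(BJ)/def2-SVP to PBE0-D3(BJ)/def2-TZVP//B3LYP-D3(BJ)/def2-SVP the barrier, counted from the separated molecules, rises by 1.2 kcal/mol; both barriers are in electronic energy in the gas phase. On the next line, from B3LYP-D3(BJ)/def2-SVP to M06-2X/6-311+G(d,p)//B3LYP-D3(BJ)/def2-SVP the barrier, counted from the separated molecules, rises by 4.3 kcal/mol; both barriers are in electronic energy in the gas phase. On the third line, from B3LYP-D3(BJ)/def2-SVP to ωB97X-D/6-311+G(d,p)//B3LYP-D3(BJ)/def2-SVP the barrier, counted from the separated molecules, rises by 5.9 kcal/mol; both barriers are in electronic energy in the gas phase.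

Where does the step lead, once the ring has closed? The step shows a reaction energy of -28.7 kcal/mol in electronic energy between the minima at the two ends of the path at B3LYP-D3(BJ)/def2-SVP in the gas phase. The path has a reaction energy of -31.6 kcal/mol in electronic energy between the minima at the two ends of the path at ωB97M-V/def2-TZVP//B3LYP-D3(BJ)/def2-SVP in the gas phase.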